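`[RhH:4]<-1(<-[C-]#[O+])(<-[P](C(C)C)(C(C)C)C(C)C)(<-[CH2:2]=[CH:1]1[C@H]([C@H]1C(C[C@@H]([C@@H](C1)O)OC)=O)c1ccccc1)<-[C-]#[O+]`

The organic partner is a terminal alkene held side-on on Rh4 through C1 and C2, and C1 is bonded to a carbon bearing a phenyl group and a cyclohexanone ring with hydroxy and methoxy groups. `[RhH:4]<-1(<-[C-]#[O+])(<-[P](C(C)C)(C(C)C)C(C)C)(<-[CH2:2]=[CH:1]1[C@H]([C@H]1C(C[C@@H]([C@@H](C1)O)OC)=O)c1ccccc1)<-[C-]#[O+]>>[Rh:4](<-[C-]#[O+])(<-[P](C(C)C)(C(C)C)C(C)C)([C@@H:1]([C@@H](c1ccccc1)[C@@H]1C[C@@H](O)[C@@H](OC)CC1=O)[CH3:2])<-[C-]#[O+]` In the end drawing Rh4 sits on C1, C2 is a methyl carbon, and the carbon bearing the phenyl group stays attached to C1. Arrows in the drawing mark ligand atoms that lend electrons to the metal, and arrows from neighbouring carbons stand for one side-on hold. At the start Rh4 carries triisopropylphosphine and two carbon monoxide ligands. The step is a hydride shift from rhodium to the end carbon of a bound alkene. In the drawing C2-H4 forms while Rh4-H4 and Rh4-C2 break. A neural network potential named OrbMol v2 provided both geometries and energies.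

The forecaster was given the drawing, the kind of step and a note on the starting form, with no number, and began from a crowded metal where C2 could not yet reach H4. The alkene had to turn about its axis to line up with the rhodium-hydrogen bond, giving up some back-donation from the metal. That cost seemed mild to the forecaster, as the carbon monoxide ligands already competed for the back-donation and left the alkene only moderately held, yet it had to be added to the intrinsically small cost of hydride transfer, the barrier being counted from the unturned minimum. The forecaster then placed rhodium on the substituted carbon C1, beside the phenyl and cyclohexanone groups and near the large triisopropylphosphine, and let that crowding lift the saddle point further. The final alkyl traded a rhodium-hydrogen bond and an alkene hold for a carbon-hydrogen bond and a hindered rhodium-carbon bond, which looked somewhat uphill, though a contact from a neighbouring hydrogen, the phenyl ring or the ketone could recover part of the energy. The transfer was pictured as early to central, with H4 still firmly tied to the metal, the rhodium-hydrogen bond only a little stretched and the forming bond still long.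

OrbMol v2 approximates ωB97M-V/def2-TZVPD; a small network taught at that level on like steps corrected the electronic energies. Electronic energies include no zero-point energy, and a hydrogen moves in this step. Numbers mean gas-phase electronic energy, measured from the starting minimum. The calculation places a saddle point 18.5 kcal/mol above the start. The path was followed from a single initial conformer. The forecast of 14.0 kcal/mol for the barrier was 4.5 kcal/mol too low. Forms with the ligands rearranged were not computed. The step ends 4.8 kcal/mol above its start, and the final form faces an activation barrier of 13.7 kcal/mol for the way back. On the end minus the start the forecaster named 4.0 kcal/mol, which is 0.8 kcal/mol too low.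

At the start the alkene lies across the line from Rh4 to H4, so its turn is part of the climb. At the top of the barrier the angle C1-Rh4-H4 comes to 74°, and at the top of the barrier the angle Rh4-H4-C2 comes to 89°. Rh4-C2 is 2.23 Å at the top of the barrier, and Rh4-C1 is 2.13 Å at the top of the barrier. C1-C2 goes from 1.39 Å through 1.44 Å at the top of the barrier to 1.53 Å. Rh4-H4 moves from 1.56 Å in the starting form to 1.63 Å at the top of the barrier, and on Rh4-H4 in the transition structure the forecaster said 1.62 Å, which is 0.01 Å too short. C2-H4 runs from 1.55 Å at the top of the barrier to 1.09 Å in the final form, and for C2-H4 at the transition state the forecast stood at 1.75 Å, 0.20 Å too long.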